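What sits on the reacting atoms can be read straight off `C/[N:1]=[N+:7](\C)[N-:8]C(=O)C(F)(F)F.c1cncc([C:5]#[CH:3])c1>>C[N:1]1[N:7](C)[N:8](C(=O)C(F)(F)F)[C:5](c2cccnc2)=[CH:3]1`. In the azimine `C/[N:1]=[N+:7](\C)[N-:8]C(=O)C(F)(F)F` the reacting chain runs N1, N7, N8, and each of the three nitrogens carries one group. N1 has a methyl group and is drawn with a double bond to N7. N7 has the second methyl group and the formal positive charge. N8 has the formal negative charge and the trifluoroacetyl group: the carbonyl carbon is bonded straight to N8, and that carbonyl carbon bears the trifluoromethyl group. So the two ends of the chain carry different groups, a methyl group on N1 and an acyl group on N8. In the alkyne `[CH:3]#[C:5]c1cccnc1`, C3 and C5 are joined by a triple bond. C3 is the terminal carbon and carries a hydrogen. C5 carries the pyridine ring, attached through a ring carbon with one further ring carbon between it and the ring nitrogen. That ring nitrogen is not one of the labelled atoms.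

As drawn, from left to right, this step is a 1,3-dipolar cycloaddition of an azimine to an alkyne.

Note to self: work out the bond changes by comparing the two sides, with the drawn product `C[N:1]1[CH:3]=[C:5](c2cccnc2)[N:8](C(=O)C(F)(F)F)[N:7]1C` as the guide. Two new bonds appear, and each joins the two molecules. N1-C3 forms, which puts the methyl-bearing end of the chain onto the hydrogen-bearing alkyne carbon. N8-C5 forms, which puts the acyl-bearing end onto the carbon holding the pyridine ring. Nothing breaks as drawn, and no atom leaves. N1-N7 drops to a single bond. C3-C5 goes from triple as drawn to double as drawn, and it is the one double bond of the new ring. N7-N8 is drawn as a single bond on both sides. The formal charges on N7 and N8 are gone in the product, which is drawn neutral. The product ring has five atoms, in the order N1, N7, N8, C5, C3, and every group stays on the atom that carried it: methyl on N1 and N7, trifluoroacetyl on N8, pyridine on C5, hydrogen on C3. The same five atoms make up the ring of reacting atoms at the saddle point. The two bonds to watch are N1-C3 and N8-C5, along a path traced from the saddle point down to both ends.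

A bond's progress is the share made of its change in Wiberg bond order from end to end of the path; the energies, electronic, in the gas phase, at B3LYP-D3(BJ)/def2-SVP, count from the complex of the two partners. The barrier comes to 14.3 kcal/mol, the reaction energy to -54.9 kcal/mol. The saddle point has N1-C3 at 2.00 Å (bond order 0.41) and N8-C5 at 2.38 Å (bond order 0.22). At the saddle point the two forming bonds have come 30% of their way on the mean; its class, 158 steps computed alike, has a median of 30%, with eight of ten from 28% to 32%: this step lies inside that span. These steps split at their median reaction energy, -51.5 kcal/mol: the more downhill half has its saddle points at a median of 29%, the other half at 30%: within a point of each other: in this class the two halves do not part; this step is of the more downhill half. From class to class: of the 87 classes computed alike, the third whose median reaction energies are the most downhill (-107.9 kcal/mol to -31.5 kcal/mol) has its classes' saddle points at a median of 27%, the middle third 39%, the third at the uphill end (-9.5 kcal/mol to +39.7 kcal/mol) 51%; this step's class, at -51.5 kcal/mol, is of the first third; for related steps textbooks know this direction, the more downhill the earlier the saddle point, as the Hammond postulate. Within 2 points of the median of this step's class: there lie eight of ten or more of its steps, and so much a next step of the class has to allow for.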